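When `CC(C)=[S+][O-]` meets `CC#Cc1ccc(F)cc1`, which way round does the new ring close?

Start with what the drawing hands you, and write the two molecules with their labels: `C[C:2](C)=[S+:5][O-:1]` and `C[C:6]#[C:4]c1ccc(F)cc1`. In the sulfur compound, C2 carries two methyl groups and is double-bonded to S5. S5 bears a formal positive charge and is bonded to O1, which bears a formal negative charge. The chain C2, S5, O1 therefore has C2 and O1 at its two ends. In the alkyne, the triple bond joins C6 and C4. C6 carries a methyl group, and C4 carries a phenyl ring with a fluorine para to the point of attachment. The two ends of the alkyne are different, and that is the whole fork.

C2 and O1 each need a new bond to one alkyne carbon, and there are two ways to assign them. On path 1, C2-C6 forms and O1-C4 forms, which gives `C[C:6]1=[C:4](c2ccc(F)cc2)[O:1][S:5][C:2]1(C)C`. On path 2, C2-C4 forms and O1-C6 forms, which gives `C[C:6]1=[C:4](c2ccc(F)cc2)[C:2](C)(C)[S:5][O:1]1`. Either way a ring of five atoms results, made of C2, S5, O1 and the two alkyne carbons, and C2-S5 drops to a single bond while C4-C6 drops to a double bond. The two products differ in where the fluorophenyl ring ends up: on the carbon bonded to O1 on path 1, and on the carbon bonded to C2 on path 2.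

Before any numbers, here is how a forecaster reasoned from these structures. The forecaster reasoned that C2 would reach for C6 with its lone methyl group. The forecaster thought that O1 would then attach to C4 and that the ring would spread out the charge developing there. The forecaster expected that path 2 would press the two methyl groups on C2 against the ring on C4. It mistakenly thought that oxygen on the methyl carbon would gain nothing from conjugation, though in the drawn product that oxygen is conjugated with the C4-C6 double bond and, through it, with the fluorophenyl ring. The forecaster expected that path 1 would have the lower barrier, and it guessed a figure for the gap.

What follows is electronic energy at ωB97M-V/def2-TZVP on geometries from B3LYP-D3(BJ)/def2-SVP in the gas phase wherever nothing else is named, with each barrier counted from the separated molecules. The blind forecast that path 1 would have the lower barrier does not hold: the barrier in electronic energy above the separated molecules at ωB97M-V/def2-TZVP//B3LYP-D3(BJ)/def2-SVP in the gas phase on path 2, 23.3 kcal/mol, is lower than that on path 1, 26.0 kcal/mol. As for the size of the gap, the blind forecast of 2.5 kcal/mol for the gap by which path 1 would lie below the other, both barriers taken in electronic energy above the separated molecules at ωB97M-V/def2-TZVP//B3LYP-D3(BJ)/def2-SVP in the gas phase, came out 5.2 kcal/mol too large.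

In the calculation, the barrier in electronic energy above the separated molecules at ωB97M-V/def2-TZVP//B3LYP-D3(BJ)/def2-SVP in the gas phase of path 2 lies 2.7 kcal/mol below that of path 1. Path 2 is favoured over path 1, of the paths computed. Beside these stands a second pair of barriers: the barrier in electronic energy above the separated molecules at B3LYP-D3(BJ)/def2-SVP in the gas phase on path 1, 15.7 kcal/mol, is higher than that on path 2, 13.1 kcal/mol. Now look at the products of the two paths. The reaction energy in electronic energy between the separate, relaxed molecules of the two sides at ωB97M-V/def2-TZVP//B3LYP-D3(BJ)/def2-SVP in the gas phase on path 1, -45.0 kcal/mol, is higher than that on path 2, -46.9 kcal/mol.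

The next question is how the bonds and atoms look at each transition state. The charges are IAO charges and the bond orders are of Wiberg's kind, in the IAO basis, at B3LYP-D3(BJ)/def2-SVP. How far along do the two saddle points stand? The transition state is early in both paths.

Now take the bonds one path at a time. For the two new bonds of path 1, C2-C6 stands at 36% of its change in bond order at the transition state of path 1, and O1-C4 stands at 25% of its change in bond order. Turning to path 2, C2-C4 stands at 29% of its change in bond order at the transition state of path 2, and O1-C6 stands at 34% of its change in bond order.

What about the charges on the two ends of the chain? Begin at the carbon end. The charge on C2 at the transition state of path 1, -0.09 e, and that at the transition state of path 2, -0.09 e, are about the same. At the oxygen end, the charge on O1 at the transition state of path 1, -0.73 e, is more negative than that at the transition state of path 2, -0.69 e.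

Does the charge on O1 at the transition state go along with the barrier in this pair?

In this pair the lower barrier in electronic energy above the separated molecules at ωB97M-V/def2-TZVP//B3LYP-D3(BJ)/def2-SVP in the gas phase goes with the less negative charge on O1 at the transition state.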